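One five-membered ring, `N[C:9]1=[C:8](O)[CH2:2][N:7]=[N:1]1`, stands at the start of two rival rearrangements. The ring holds a methylene carbon, two nitrogen atoms joined by a double bond, a carbon that bears the amino group and a carbon that bears the hydroxy group.

On path 2 the ring opens. C2-N7 breaks, and the product `[CH2:2]=[C:8](O)[C:9](N)=[N+:1]=[N-:7]` is an open chain. In it C2-C8 rises to a double bond, C8-C9 drops to a single bond, C9-N1 rises to a double bond, and the two nitrogen atoms hang as a diazo unit on C9. No new bond forms on this path.

On path 1 the ring contracts. The labels now read `N[C:9]1=[C:8]([OH:6])[CH2:2]N=N1`. The methylene carbon C2 shifts from one ring carbon to its neighbour: C2-C9 forms and C2-C8 breaks. The product `[H]/[O+:6]=[C-:8]\[C:9]1(N)[CH2:2]N=N1` is a four-membered ring. C8 is left outside that ring with a formal negative charge, and the oxygen O6 next to it has a formal positive charge. C8-C9 drops to a single bond, and C8-O6 rises to a double bond as drawn.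

Three questions are open. How stretched are the changing bonds at each saddle point? How high is each barrier? How much energy separates each product from the common ring?

Path 2 comes up for inspection with its single breaking bond. The optimised saddle point has a C2-N7 distance of 2.29 Å at the transition state of path 2.

On path 1 the atoms C2, C8 and C9 form a three-membered ring at the transition state, and O6 lies outside it. In that structure, C2-C9 at the transition state of path 1, 1.83 Å, is shorter than C2-C8, 2.18 Å. How far have the bond orders changed there? For the scale, bond orders are Wiberg bond orders in the IAO basis, at B3LYP-D3(BJ)/def2-SVP. By this count, the two forming and breaking bonds have made 70% of their change in bond order on average at the transition state of path 1. The changes are spread with a synchronicity of 0.87 at the transition state of path 1. As for the position along each reaction coordinate, the transition state is late in both paths.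

Now the energies, for which one convention applies: unless something else is named, an energy here is an electronic energy at ωB97M-V/def2-TZVP on geometries from B3LYP-D3(BJ)/def2-SVP in the gas phase, and a barrier is counted from the minimum at the reactant end of the path. The products are taken up next, each counted against the common ring. According to the calculation, the reaction energy in electronic energy between the minima at the two ends of the path at ωB97M-V/def2-TZVP//B3LYP-D3(BJ)/def2-SVP in the gas phase on path 2, 17.3 kcal/mol, is lower than that on path 1, 69.7 kcal/mol.

The barriers remain, and with them the gap between the two routes. Computed from the common minimum, going from path 1 to path 2 lowers the barrier in electronic energy above the minimum at the reactant end of the path at ωB97M-V/def2-TZVP//B3LYP-D3(BJ)/def2-SVP in the gas phase by 45.2 kcal/mol, from 84.0 kcal/mol to 38.8 kcal/mol. On these electronic energies, path 2 is favoured over path 1, of the paths computed.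

How do the barriers look at the level of the geometries themselves? There, path 2 has a barrier on path 2 of 30.6 kcal/mol in electronic energy above the minimum at the reactant end of the path at B3LYP-D3(BJ)/def2-SVP in the gas phase. Path 1 shows a barrier on path 1 of 89.1 kcal/mol in electronic energy above the minimum at the reactant end of the path at B3LYP-D3(BJ)/def2-SVP in the gas phase.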